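What happens in `N#Cc1cccc([C:4]#[N+:8][O-:1])c1.C[C:5]1=[CH:7]C1>>C[C@@:5]12C[C@@H:7]1[C:4](c1cccc(C#N)c1)=[N:8][O:1]2`, and how high is the barrier of this step?

Start with the bonds. Two new bonds have to be made, C4-C7 and O1-C5, and no bond breaks in this step as drawn. Two further bonds change their order, C4-N8 and C7-C5, and we will come to them once the partners are clear.

Take the partner on the left. A benzene ring carries two groups in a meta relation. One is a cyano group, which stands apart from the reaction and comes through unchanged. The other is a nitrile oxide: C4 is attached to the ring and joined by a triple bond to N8, N8 bears a positive formal charge, and O1, singly bonded to N8, bears a negative one. C4 and O1 are the two ends of this three-atom chain.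

Now the partner on the right. It is a methylcyclopropene, a three-membered ring with a double bond between C5 and C7. C5 carries the methyl group, C7 carries a hydrogen, and the third ring atom is a methylene carbon.

Trace the atoms across the arrow. C4 takes C7 as its new neighbour, and O1 takes C5. In the same step, C4-N8 drops to a double bond and C7-C5 drops to a single bond. The formal charges on N8 and O1 are gone in the product as drawn.

At the saddle point, the reacting atoms form a ring of five atoms.

The product as drawn contains a five-membered ring running through C4, N8, O1, C5 and C7, and this ring shares the C5-C7 bond with the three-membered ring. The methyl group stays on C5, and the aryl group with its cyano substituent stays on C4. What remains to ask is the height of the saddle point between the two partners and this product.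

Energies are electronic, at B3LYP-D3(BJ)/def2-SVP; the barrier is counted from the complex of the two partners; each number in a solvent rests on single points at the gas-phase geometries and is set against the gas phase; 0.5 kcal/mol or less counts as about the same. For this step the calculation finds a barrier of 11.6 kcal/mol in the gas phase. In the conductor-like model acetonitrile raises the barrier by 0.7 kcal/mol and toluene raises it by 0.4 kcal/mol: the second counts as about the same as in the gas phase. In SMD acetonitrile raises the barrier by 1.0 kcal/mol and toluene raises it by 0.8 kcal/mol. Which of the two continuum models is used, the conductor-like one or SMD, moves the barrier by no more than 0.5 kcal/mol for either solvent. The charges are IAO charges. The labelled atoms are C4, N8 and O1 of the nitrile oxide and C5 and C7 of the three-membered ring; at them C4-C7 and O1-C5 form, C4-N8 drops to a double bond and C7-C5 drops to a single bond. Signs aside, the labelled atoms bear about as much charge at the transition state as at the reactant end of the path. Take 100 steps computed alike whose labelled atoms bear about as much charge, signs aside, at the transition state: acetonitrile in the conductor-like model lowers the barrier in 51 of them, leaves it about the same in 33 and raises it in 16; this step is among the 16 with the higher barrier; in SMD acetonitrile raises this step's barrier.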